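Student: How high is the barrier for this ring-opening step, and what does its transition state look like?

Tutor: Begin with the forecaster, who made a blind estimate of both. The forecaster could see the structures and the bonds that change, and it could see no number of the calculation. Here is the step as drawn: `C[CH:3]1C[C:9]1(C)[NH2:6].[H]/[N:4]=[N:1]/N>>[H]/[N:6]=[C:9](\C)C[CH:3](C)[N:1](N)[NH2:4]`.

Let us name the two molecules. Partner A is `C[CH:3]1C[C:9]1(C)[NH2:6]`, which bears C3, N6, H6 and C9, and partner B is `[H]/[N:4]=[N:1]/N`, which bears N1 and N4. Partner A holds a three-membered ring of C3, C9 and one methylene carbon. C3 carries a methyl group. C9 carries a methyl group and the amino nitrogen N6, which holds H6. Partner B is a chain of three nitrogens: N4 at one end carries a hydrogen and is double-bonded to N1, and N1 carries an amino group.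

Now compare the two sides of the arrow. C3-N1 forms and C3-C9 breaks, which opens the ring, while C9 and C3 stay linked through the methylene carbon. H6 moves from N6 to N4, so N6-H6 breaks and N4-H6 forms. C9-N6 rises to a double bond, and N1-N4 drops to a single bond. The reacting atoms form a ring of six atoms at the transition state.

From this, the forecaster reasoned that opening the three-membered ring and making a strong double bond between C9 and N6 should supply the driving force. It argued that N1 would be a poor nucleophile inside its nitrogen-nitrogen double bond. The forecaster judged that cleaving a carbon-carbon bond in concert with a proton transfer would be costly. It concluded that the opening of the ring would only moderate this cost. For the geometry, the forecaster expected C3-C9 to be stretched past its normal length yet still unbroken. It pictured C3-N1 as comparably advanced, in a roughly synchronous exchange of partners at C3. The forecaster inferred that the transition state would sit roughly midway between the complex and the product.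

Now we can turn to the calculation, starting with the energies. Unless something else is named, an energy here is an electronic energy at ωB97M-V/def2-TZVP on geometries from B3LYP-D3(BJ)/def2-SVP in the gas phase, and a barrier is counted from the complex of the two partners. A first figure for the climb is a barrier of 45.2 kcal/mol in electronic energy above the separated molecules at B3LYP-D3(BJ)/def2-SVP in the gas phase. The second figure is a barrier of 66.6 kcal/mol in electronic energy above the complex of the two partners at ωB97M-V/def2-TZVP//B3LYP-D3(BJ)/def2-SVP in the gas phase. The blind forecast of 38.0 kcal/mol for the barrier in electronic energy above the complex of the two partners at ωB97M-V/def2-TZVP//B3LYP-D3(BJ)/def2-SVP in the gas phase came out 28.6 kcal/mol too low. The balance of the step is a reaction energy in electronic energy between the minima at the two ends of the path at ωB97M-V/def2-TZVP//B3LYP-D3(BJ)/def2-SVP in the gas phase that comes to -8.4 kcal/mol.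

How is the cost of reaching the saddle point shared between the two molecules? The electronic distortion energy of partner A at B3LYP-D3(BJ)/def2-SVP in the gas phase, 62.5 kcal/mol, is larger than that of partner B, 6.1 kcal/mol. Set against this is an electronic interaction energy of -23.5 kcal/mol between the two distorted partners at the transition state at B3LYP-D3(BJ)/def2-SVP in the gas phase. And where do the frontier orbitals stand? The gap from the HOMO of partner B to the LUMO of partner A at B3LYP-D3(BJ)/def2-SVP, 7.8 eV, is larger than the gap from the HOMO of partner A to the LUMO of partner B at B3LYP-D3(BJ)/def2-SVP, 5.7 eV.

Next, look at the two bonds at C3, beginning with the one that breaks. In the optimised structures, C3-C9 goes from a C3-C9 distance of 1.52 Å at the reactant end of the path to a C3-C9 distance of 2.21 Å at the transition state. The forecast of 2.05 Å for C3-C9 came out 0.16 Å too short. For the bond that forms at C3, the calculation has a C3-N1 distance of 1.47 Å at the product end of the path and a C3-N1 distance of 2.23 Å at the transition state. The forecast of 2.05 Å for C3-N1 came out 0.18 Å too short.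

What about the hydrogen in transit? Its two contacts are an N6-H6 distance of 1.14 Å and an N4-H6 distance of 1.50 Å. Along the path N6-H6 and N4-H6 change together.

To see how far each bond has come, we need bond orders and charges. By bond order is meant the Wiberg bond order in the IAO basis, by charge the IAO charge, at B3LYP-D3(BJ)/def2-SVP. The two bonds at C3 have reached C3-N1 with a bond order of 0.40 at the transition state and C3-C9 with a bond order of 0.26. Alongside them stand C9-N6 with a bond order of 1.46 and N1-N4 with a bond order of 1.42. Charge moves as well: partner A has given up 0.22 e of charge at the transition state, and partner B has taken up 0.22 e of charge at the transition state.

Put the bonds on a common scale now. C3-N1 has covered 41% of the way to its product bond order at the transition state, and C3-C9 has covered 72% of the way to its product bond order. For the hydrogen, N6-H6 has covered 34% of the way to its product bond order, and N4-H6 has covered 32% of the way to its product bond order. At the transition state, C3-C9 is further along than C3-N1. By bond order, then, the exchange at C3 is less synchronous than the forecaster pictured. Along the path the bonds change in one stage. The four forming and breaking bonds have made 44% of their change in bond order on average at the transition state. The blind forecast that the transition state would be central holds: this is a central transition state.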